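The groups at the reacting atoms can be read straight from the reaction as drawn: `[CH:1]#[N+:2][CH2-:9].COc1ccc(C[C:8]#[CH:5])cc1>>COc1ccc(C[C:8]2=[CH:5][CH2:9][N:2]=[CH:1]2)cc1`. The step drawn here, read from left to right, is a 1,3-dipolar cycloaddition of a nitrile ylide to an alkyne.

What sits on the reacting atoms of the first molecule, `[CH:1]#[N+:2][CH2-:9]`? C1 is a terminal carbon with one hydrogen, joined to N2 by a triple bond. N2 carries the formal positive charge and is bonded to C1 and C9 alone. C9 is a methylene end with two hydrogens, and it carries the formal negative charge. This molecule has no carbon substituent on any of these three atoms.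

What sits on the reacting atoms of the second molecule, `[CH:5]#[C:8]Cc1ccc(OC)cc1`? C5 and C8 are the two carbons of a terminal triple bond. C5 bears one hydrogen. C8 bears a methylene group, which links it to a benzene ring. That ring carries a methoxy group at the position opposite the link.

Which bonds change? Two bonds form, and each joins one molecule to the other. C1-C8 joins the terminal carbon of the first molecule to the substituted alkyne carbon. C9-C5 joins the methylene end to the alkyne carbon that bears the hydrogen. C8-C5 is a triple bond in the alkyne and a double bond in the product.

What is new in the product, `COc1ccc(C[C:8]2=[CH:5][CH2:9][N:2]=[CH:1]2)cc1`? It has a five-membered ring made of C1, N2, C9, C5 and C8. C1 keeps its hydrogen and now bears a double bond to N2, which has no formal charge. C9 is a ring methylene, and C8 keeps the methylene link to the benzene ring.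

Geometries from B3LYP-D3(BJ)/def2-SVP; on them electronic energies in the gas phase, barriers from the separated molecules. +1.5 kcal/mol: by so much this step's barrier moves from B3LYP-D3(BJ)/def2-SVP, 6.1 kcal/mol, to B3LYP-D3(BJ)/def2-TZVP, 7.6 kcal/mol. That move has a median of +1.6 kcal/mol in its class (31 steps computed alike) and runs from +1.5 kcal/mol to +2.2 kcal/mol in eight of ten: this step lies at the lower edge of that span. Add the class's median to a barrier at B3LYP-D3(BJ)/def2-SVP: in eight of ten or more of these steps the sum lay within 0.6 kcal/mol of the barrier at B3LYP-D3(BJ)/def2-TZVP; on a next step of the class allow for as much. For this step the sum is 7.7 kcal/mol and the barrier at B3LYP-D3(BJ)/def2-TZVP 7.6 kcal/mol: 0.1 kcal/mol apart, within the allowance; with nothing added the two barriers lie 1.5 kcal/mol apart; this step is itself among the 31 steps counted.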